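Question: in the step `[H]/N=[C:7](\N)[NH:6][C:2](N)=[O:4]>>[H]/N=[C:7](\N)[O:4]/[C:2](N)=[N:6]/[H]`, which bonds change between which atoms, and how high is its barrier?

Answer: the ring of reacting atoms at the saddle point has four atoms, C7, N6, C2 and O4, joined in that order and closed by C7-O4. The bonds that change in this step: a carbon-oxygen bond forms, a carbon-nitrogen bond breaks, a carbon-nitrogen single bond becomes a double bond and a carbon-oxygen double bond becomes a single bond; the members of its class, steps that start from one molecule, drawn from two public data sets and recomputed here, share this pattern. Membership goes by the changing bonds and by which of them share an atom, not by what else the molecule bears; the largest member has 10 non-hydrogen atoms.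

The reactant is an open chain in which N6, bearing one hydrogen, links C7 and C2 by single bonds. C7 carries three nitrogens: N6, an amino group and an imino group whose nitrogen bears one hydrogen. C2 carries N6, a second amino group and O4, a carbonyl oxygen held by a double bond and bonded to no other atom. C7 and O4 are the two ring atoms that face each other across N6 and C2 with no bond between them in the reactant. In the step, C7-O4 forms and N6-C7 breaks. N6-C2 rises to a double bond, and C2-O4 drops to a single bond. What is new in the product is the oxygen bridge: O4 links C7 and C2 by single bonds, and N6 is now an imino nitrogen on C2, with its one hydrogen.

The two barriers told here count from the minimum at the reactant end of the path; in this class one molecule passes through the saddle point; all at B3LYP-D3(BJ)/def2-SVP in the gas phase, the geometries and harmonic frequencies too. Vibrations keep half a quantum each even at absolute zero: the zero-point energy; its change on the way to the saddle point goes into the barrier. The electronic barrier of this step, 66.9 kcal/mol, becomes 64.2 kcal/mol with zero-point energy: the correction amounts to -2.7 kcal/mol. The class is counted over 111 steps: their median correction is -2.5 kcal/mol, and four in five of them fall between -2.8 kcal/mol and -1.6 kcal/mol; the step told here lies inside that range. For a further step of the class: its electronic barrier less 2.5 kcal/mol, margin 0.9 kcal/mol: enough in at least four of five counted steps. Here: 64.4 kcal/mol with the median correction, 64.2 kcal/mol by the calculation: 0.2 kcal/mol apart, inside the margin.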